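`O=[C:7]=[C:6](Cl)Cl.CC[C:1]#[C:3]C(C)(C)C`

What does one group on C3 do to the barrier and to the transition state?

The tert-butyl member is drawn as `O=[C:7]=[C:6](Cl)Cl.CC[C:1]#[C:3]C(C)(C)C>>CC[C:1]1=[C:3](C(C)(C)C)[C:7](=O)[C:6]1(Cl)Cl`. In the chloro member, `CC[C:1]#[C:3]Cl` stands in place of `CC[C:1]#[C:3]C(C)(C)C`, and the partner `O=[C:7]=[C:6](Cl)Cl` serves in both. Each product holds a four-membered ring.

The two bonds that form are C7-C3 and C6-C1. The varied group stands directly on C3, an atom that gains a bond in this step. C1, the other alkyne carbon, carries an ethyl group in both members.

Four questions stay open. How high is the barrier in each member? Which new bond has come further at the transition state? Does the length of the new bond at C3 differ between the members? Where does each step end?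

The barrier comes up for answer now. The setting, unless another is named: electronic energy, ωB97M-V/def2-TZVP//B3LYP-D3(BJ)/def2-SVP, the gas phase, with a barrier measured from the complex of the two partners. With the group on C3 exchanged, from the chloro member to the tert-butyl member the barrier in electronic energy above the complex of the two partners at ωB97M-V/def2-TZVP//B3LYP-D3(BJ)/def2-SVP in the gas phase goes down by 5.1 kcal/mol, from 19.3 kcal/mol to 14.2 kcal/mol.

Now the transition state of each member. The bond orders are of Wiberg's kind, in the IAO basis, at B3LYP-D3(BJ)/def2-SVP. The varied group stands on C3. The next bond to ask about is C7-C3.

How long is this bond at the saddle point? C7-C3 at the transition state of the chloro member, 1.86 Å, is longer than that bond at the transition state of the tert-butyl member, 1.80 Å.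

How do the two forming bonds stand against each other within each member? C6-C1 at the transition state of the chloro member, 2.85 Å, is longer than C7-C3, 1.86 Å. As for progress, at the transition state of the chloro member, C7-C3 is further along than C6-C1. C6-C1 at the transition state of the tert-butyl member, 2.82 Å, is longer than C7-C3, 1.80 Å. In the same way, at the transition state of the tert-butyl member, C7-C3 is further along than C6-C1.

What of C6-C1, on the carbon with the ethyl group, and of the balance between the two forming bonds? The two members are about the same in the C6-C1 distance, the mean share of their change in bond order that the two forming bonds have made and the synchronicity, all at the transition state.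

Where on the path does the saddle point stand? The transition state is early in both members.

Where does each step end? In both drawn products C7 carries its oxygen as a carbonyl group, and C6 carries both of its chlorines. The reaction energy in electronic energy between the minima at the two ends of the path at ωB97M-V/def2-TZVP//B3LYP-D3(BJ)/def2-SVP in the gas phase for the tert-butyl member, -50.8 kcal/mol, is higher than that for the chloro member, -59.0 kcal/mol.

What do the energies from the geometry optimisations give for the barrier? The chloro member has a barrier of 16.3 kcal/mol in electronic energy above the complex of the two partners at B3LYP-D3(BJ)/def2-SVP in the gas phase for the chloro member. The tert-butyl member has a barrier of 11.3 kcal/mol in electronic energy above the complex of the two partners at B3LYP-D3(BJ)/def2-SVP in the gas phase for the tert-butyl member.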